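In `CC(=O)/[CH:6]=[CH:9]/COC/[CH:5]=[CH:7]/[CH:4]=[CH2:1]>>CC(=O)[C@@H:6]1[CH2:1][CH:4]=[CH:7][C@H:5]2COC[C@H:9]21`, an acetyl group sits on C6, and its carbonyl carbon is joined directly to that alkene carbon. The other alkene carbon, C9, carries a methylene group, which runs through an ether oxygen to another methylene group on C5. C5 is thus the substituted end of a chain of four carbons, C5, C7, C4 and C1, with double bonds between C5 and C7 and between C4 and C1. C1 is an unsubstituted terminal methylene, and C4 and C7 bear only hydrogen beyond the chain. The tether and the acetyl group are the only groups on the six reacting atoms. The step drawn here, read from left to right, is an intramolecular Diels-Alder reaction. The reactant is one open chain and holds no ring, whereas the product is bicyclic. Two bonds form: C1-C6 joins the terminal methylene carbon to the acetyl-bearing carbon, and C5-C9 joins the two carbons that carry the tether. No bond breaks, and the four remaining changes are changes of order. C6-C9 drops to a single bond, C1-C4 drops to a single bond and C7-C5 drops to a single bond, while C4-C7 rises to a double bond. The new six-membered ring runs through C1, C4, C7, C5, C9 and C6, and its one double bond lies between C4 and C7. The tether closes a five-membered ring of C5, C9, the two methylene carbons and the ether oxygen, and this ring shares the C5-C9 bond with the six-membered ring. In the product the acetyl group stays on C6, now a ring carbon bonded to C1, C9 and the carbonyl carbon. C1 has become a ring methylene bonded to C4. C5, C6 and C9 are drawn as stereocentres, each with one hydrogen. The carbonyl group and the ether oxygen appear unchanged in both structures as drawn. Energies are electronic, at B3LYP-D3(BJ)/def2-SVP in the gas phase, counted from the minimum at the reactant end of the path; how far a bond has come means the share made of its change in Wiberg bond order between the path's two ends. The barrier comes to 16.0 kcal/mol, the reaction energy to -35.4 kcal/mol. At the saddle point C1-C6 measures 2.33 Å (bond order 0.32) and C5-C9 measures 2.15 Å (bond order 0.39). There the two forming bonds have come 35% of their way on the mean; in its class, 166 steps computed alike, the median is 35% and eight of ten lie between 33% and 38%: this step lies inside that span. Cut in two at their median reaction energy, -36.3 kcal/mol, these steps part so: the more downhill half has its saddle points at a median of 34%, the other half at 37%: in this class the bonds have come less far at the saddle points of the more downhill steps; this step is of the less downhill half. Beside two other classes computed alike, from the most downhill on, each with its median reaction energy and the median of how far the bonds have come at its saddle points: this step's class, 166 steps: -36.3 kcal/mol, 35%; a transfer of two hydrogens from an amine borane to an imine, 36 steps: -19.1 kcal/mol, 38%; an electrocyclic ring opening of a cyclobutene, 210 steps: -9.5 kcal/mol, 45%. On a next step of this step's class allow for 3 points to either side of the class's median: eight of ten or more of its steps lie within that; less far the more downhill that next step is.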